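The question is which bonds change in `CC(=O)N(C)[C:3](=[CH2:9])[CH2:7][S:6][C:2]#[N:1]>>CC(=O)N(C)[C:3]([CH2:9][N:1]=[C:2]=[S:6])=[CH2:7]`, what the transition state looks like, and how high the barrier is.

The forecaster could see the structures, the bonds that change, the level of theory, the medium and what was asked, and it could see no number of the calculation. The structures can be read by anyone. In the reactant, C7 is a methylene carbon joined to S6, and S6 is joined to C2, the carbon of the cyano group, with N1 triply bonded to C2. C7 is also joined to C3, and C3 carries a double bond to the terminal methylene carbon C9. C3 also bears an amide nitrogen, which carries a methyl group and an acetyl group. In the product, N1 is joined to C9, the chain of N1, C2 and S6 has two cumulated double bonds, and the terminal methylene carbon is now C7. As drawn, S6-C7 breaks and N1-C9 forms. C3-C9 drops to a single bond, and C7-C3 rises to a double bond. C2-S6 rises to a double bond, and N1-C2 drops from a triple to a double bond.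

As drawn, from left to right, this step is a [3,3]-sigmatropic rearrangement of an allylic cyanate or thiocyanate to an isocyanate or isothiocyanate.

The forecaster reasoned that the large, soft sulfur would leave S6-C7 long and weak from the start. It thought that the thiocyanate fragment would tolerate partial negative charge well. The forecaster inferred that the transition state would be polarized, with S6-C7 already stretched while N1 would still stand some distance from C9. The lone pair of the amide nitrogen should pass into the fragment of C7, C3 and C9. The forecaster mistakenly thought that this donation would spread the positive charge expected on this fragment as S6 departs, but an allyl cation carries its charge on the end carbons, and a donor on the middle carbon, here C3, cannot take it up by resonance. On that premise, the forecaster expected this donation to lower the barrier below that of an allylic thiocyanate without the nitrogen group. It reasoned that the acetyl group would temper the effect. The forecaster concluded that S6-C7 would end up stretched beyond N1-C9 at the transition state. It concluded that both bonds would have come comparable distances, and that the transition state would be central.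

Now the calculation. Here the reacting atoms N1, C2, S6, C7, C3 and C9 form a ring of six atoms at the transition state. By bond order is meant the Wiberg bond order in the IAO basis, by charge the IAO charge, at B3LYP-D3(BJ)/def2-SVP.

How far has the sulfur end opened? The calculation starts from S6-C7 measuring 1.86 Å at the reactant end of the path. Then comes S6-C7 measuring 2.65 Å at the transition state; the forecast of 2.55 Å for S6-C7 was 0.10 Å too short, which counts as a hit.

And the nitrogen end? The optimised structure has N1-C9 measuring 2.10 Å; the forecast of 2.25 Å for N1-C9 was 0.15 Å too long, which counts as a hit. The finished bond appears as N1-C9 measuring 1.43 Å at the product end of the path.

What do the bond orders say about the two bonds that are made and broken? The structure carries N1-C9 with a bond order of 0.34 at the transition state and S6-C7 with a bond order of 0.29. Around the ring, the cyano end of the array has N1-C2 with a bond order of 2.35 and C2-S6 with a bond order of 1.56. The three carbons of the allylic part have C7-C3 with a bond order of 1.48 and C3-C9 with a bond order of 1.37.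

Where does this place the transition state along the path? N1-C9 stands at 34% of its change in bond order, and S6-C7 stands at 70% of its change in bond order. By this measure, the two bonds have advanced less evenly than the forecast of comparable distances suggested. On average the two forming and breaking bonds stand at 52% of their change in bond order; the blind forecast that the transition state would be central holds: this is a central transition state. At the transition state, S6-C7 is further along than N1-C9. The path has a single stage.

What remains is the energy. The setting, unless another is named: electronic energy, ωB97M-V/def2-TZVP//B3LYP-D3(BJ)/def2-SVP, the gas phase, with a barrier measured from the minimum at the reactant end of the path. The step as a whole has a reaction energy that comes to -0.5 kcal/mol between the minima at the two ends of the path, in electronic energy at ωB97M-V/def2-TZVP//B3LYP-D3(BJ)/def2-SVP in the gas phase. The pass between the two ends comes out as a barrier of 30.0 kcal/mol above the minimum at the reactant end of the path, in electronic energy at ωB97M-V/def2-TZVP//B3LYP-D3(BJ)/def2-SVP in the gas phase. The blind forecast of 21.0 kcal/mol for the barrier in electronic energy above the minimum at the reactant end of the path at ωB97M-V/def2-TZVP//B3LYP-D3(BJ)/def2-SVP in the gas phase was 9.0 kcal/mol too low.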